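Notes to self on one four-centre step: `C[CH3:4].C[N:6](O)[C:8]#N>>C[NH:6]O.C[CH2:4][C:8]#N`.

The forecaster judged this exchange costly from the first look. Partner A is `C[CH3:4]`, which bears C4 and H4, and partner B is `C[N:6](O)[C:8]#N`, which bears N6 and C8. Reading the drawing: C4-H4 breaks and N6-C8 breaks, while C8-C4 forms and N6-H4 forms. That makes two bonds lost and two new ones, with C4, H4, N6 and C8 as a ring of four atoms. N6 also carries a methyl group and a hydroxyl group. C8 is the carbon of the cyano group, and the triple bond of that group stays in place.

The forecaster reasoned that the carbon-hydrogen bond of partner A should be strong and nonpolar. The forecaster reasoned that C4 offered no lone pair or empty orbital to stabilise the moving hydrogen. The four-atom arrangement was expected to force poor orbital overlap. The forecaster argued that the cyano carbon should be electrophilic and that N6 could take up the hydrogen as its bond to C8 lengthened. That should help somewhat, but the side of partner A would stay unactivated. So the forecaster expected a barrier above those of pericyclic steps with heteroatom assistance. The forecaster reasoned that trading a carbon-hydrogen and a nitrogen-carbon bond for a carbon-carbon and a nitrogen-hydrogen bond should be modestly exothermic. That trade should put the transition state near the middle of the path. The forecaster expected C8-C4 to be well developed but still long at the saddle, and N6-H4 should be partly formed there.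

Now the calculation, starting with the two bonds that form. For the carbon-carbon bond, the path ends with C8-C4 at 1.46 Å at the product end of the path, and the optimised saddle point has C8-C4 at 2.13 Å at the transition state. The forecast of 2.05 Å for C8-C4 was 0.08 Å too short, which counts as a hit. The nitrogen-hydrogen bond is next: the path ends with N6-H4 at 1.02 Å at the product end of the path, and the saddle point has N6-H4 at 1.21 Å at the transition state. The forecast of 1.35 Å for N6-H4 was 0.14 Å too long. Now the two bonds that break. They start out with C4-H4 at 1.10 Å at the reactant end of the path and N6-C8 at 1.35 Å. The saddle point has C4-H4 at 1.59 Å at the transition state and N6-C8 at 1.46 Å.

How far along is each bond when judged by its order? Charges are IAO charges and bond orders are Wiberg bond orders in the IAO basis. C8-C4 stands at 32% of its change in bond order at the transition state, and N6-H4 stands at 58% of its change in bond order. On the side of the breaking bonds, C4-H4 stands at 72% of its change in bond order, and N6-C8 stands at 21% of its change in bond order. On average the four forming and breaking bonds stand at 46% of their change in bond order. The blind forecast that the transition state would be central holds: this is a central transition state.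

And how does the path run? The path has a single stage. Along the path C4-H4 and N6-H4 change together, and along the path N6-C8 lags behind N6-H4.

Now the energies. The level is B3LYP-D3(BJ)/def2-SVP in the gas phase and the energies are given in electronic energy, unless something else is named; a barrier is counted from the separated molecules. For the frontier orbitals of the separate molecules, the gap from the HOMO of partner A to the LUMO of partner B at B3LYP-D3(BJ)/def2-SVP, 9.2 eV, is larger than the gap from the HOMO of partner B to the LUMO of partner A at B3LYP-D3(BJ)/def2-SVP, 8.9 eV. For the whole step the calculation has a -6.3 kcal/mol reaction energy in electronic energy between the separate, relaxed molecules of the two sides at B3LYP-D3(BJ)/def2-SVP in the gas phase.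

How high is the saddle point? Two other numbers for the barrier come ahead of the main one. The calculation gives a barrier of 82.9 kcal/mol in electronic energy above the separated molecules at M06-2X/def2-TZVP//B3LYP-D3(BJ)/def2-SVP in the gas phase. Next to it stands a barrier of 82.8 kcal/mol in electronic energy above the separated molecules at ωB97M-V/def2-TZVP//B3LYP-D3(BJ)/def2-SVP in the gas phase. Now split the saddle point into its two partners. The 52.2 kcal/mol of electronic energy to distort partner A, the 24.7 kcal/mol of electronic energy to distort partner B and the electronic interaction energy of 2.2 kcal/mol between them add up to the barrier of 79.1 kcal/mol in electronic energy above the separated molecules at B3LYP-D3(BJ)/def2-SVP in the gas phase. The blind forecast of 58.0 kcal/mol for the barrier in electronic energy above the separated molecules at B3LYP-D3(BJ)/def2-SVP in the gas phase was 21.1 kcal/mol too low.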